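A: Faced with `CN(C)C(=O)[CH2:4][CH2:7][S@@:5](C)=[O:3]>>CN(C)C(=O)[CH:4]=[CH2:7].C[S:5][OH:3]` the forecaster reasoned that everything should happen in one cyclic move inside this single molecule.

B: Give the step its name, then read the drawing.

A: The step drawn here, read from left to right, is a sulfoxide syn elimination.

A: C4 carries the dimethylamide group and H4. C7 is joined to C4 and to S5, and S5 carries a methyl group and O3. On the right, the former H4 sits on O3, C7-S5 breaks, S5-O3 drops to a single bond, and C4-C7 rises to a double bond.

B: What did the forecaster make of the group on C4?

A: The forecaster argued that the dimethylamide group should make H4 appreciably acidic. It also expected that group to spread the negative charge gathering on C4 as the hydrogen moves toward O3.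

B: What would that be worth in energy?

A: The forecaster thought the barrier should sit somewhat under that of an unactivated sulfoxide. It reasoned that the lone pair on the amide nitrogen would hold the gain to a moderate one.

B: And the look of the saddle point?

A: The forecaster pictured a compact ring that forces a fairly synchronous geometry. It expected a transition state roughly midway, with H4 somewhat closer to O3 than to C4.

B: Now the calculation. What kind of path is this?

A: The path has a single stage. The optimised structure has a single imaginary frequency of 1216i cm-1.

B: Start with the hydrogen. Where does it stand relative to the carbon it is leaving?

A: The path opens with H4-C4 measuring 1.11 Å at the reactant end of the path, and the saddle point has H4-C4 measuring 1.44 Å at the transition state. The forecast of 1.38 Å for H4-C4 was 0.06 Å too short, which counts as a hit.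

B: And on the oxygen side of that hydrogen?

A: The path closes with H4-O3 measuring 0.97 Å at the product end of the path, and the saddle point shows H4-O3 measuring 1.20 Å at the transition state. The forecast of 1.30 Å for H4-O3 was 0.10 Å too long, which counts as a hit.

B: What of the carbon-sulfur bond?

A: It starts from C7-S5 measuring 1.88 Å at the reactant end of the path and reaches C7-S5 measuring 2.19 Å at the transition state.

B: Which motions make up the imaginary mode?

A: Of the stretching of the three forming and breaking bonds in the imaginary mode, H4-C4 makes up 53%. Of the stretching of the three forming and breaking bonds in the imaginary mode, H4-O3 makes up 47%. Of the stretching of the three forming and breaking bonds in the imaginary mode, C7-S5 makes up 0%.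

B: How high is the pass?

A: Energies are given in electronic energy at ωB97M-V/def2-TZVP//B3LYP-D3(BJ)/def2-SVP in the gas phase, unless something else is named, and a barrier is counted from the reactant at its lowest located minimum. The calculation gives a 28.3 kcal/mol barrier in electronic energy above the reactant at its lowest located minimum at ωB97M-V/def2-TZVP//B3LYP-D3(BJ)/def2-SVP in the gas phase. The blind forecast of 25.0 kcal/mol for the barrier in electronic energy above the reactant at its lowest located minimum at ωB97M-V/def2-TZVP//B3LYP-D3(BJ)/def2-SVP in the gas phase was 3.3 kcal/mol too low.

B: And the step as a whole?

A: Between its two ends stands a reaction energy of 22.4 kcal/mol in electronic energy between the separate, relaxed molecules of the two sides at ωB97M-V/def2-TZVP//B3LYP-D3(BJ)/def2-SVP in the gas phase.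

B: Turn to the electrons now.

A: By bond order is meant the Wiberg bond order in the IAO basis, by charge the IAO charge, at B3LYP-D3(BJ)/def2-SVP. The saddle point has a bond order of 0.48 for H4-O3 at the transition state and a bond order of 0.39 for H4-C4. Beside them stands a bond order of 1.27 for C4-C7. The bond order of C7-S5 at the transition state, 0.58, is larger than that of H4-C4, 0.39.

B: What happens on sulfur and on oxygen?

A: S5 with a charge of 1.01 e at the reactant end of the path goes over to S5 with a charge of 0.73 e at the transition state. O3 with a charge of -0.88 e at the reactant end of the path goes over to O3 with a charge of -0.69 e at the transition state.

B: How do the three bonds compare in progress?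

A: H4-O3 has covered 56% of the way to its product bond order, and H4-C4 has covered 58% of the way to its product bond order. C7-S5 has covered 31% of the way to its product bond order. H4-C4 and H4-O3 are about equally far along at the transition state, and along the path H4-C4 and H4-O3 change together. At the transition state, C7-S5 is less advanced than H4-O3. By this measure, the saddle point is less synchronous than the forecaster pictured. The three forming and breaking bonds have made 49% of their change in bond order on average at the transition state.

B: And the overall position of the saddle point?

A: The blind forecast that the transition state would be central holds: this is a central transition state.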